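The forecaster could see the two drawn molecules, the list of bonds that change, and the level and medium of the calculation. It could see no energy, no length and no bond order. Partner A is `[H]/N=C(\N)[C:2](=O)[CH2:4]C`, which bears C2 and C4, and partner B is `[CH2:7]=[CH2:8]`, which bears C7 and C8. The whole step reads `[CH2:7]=[CH2:8].[H]/N=C(\N)[C:2](=O)[CH2:4]C>>[H]/N=C(\N)[C:2](=O)[CH2:8][CH2:7][CH2:4]C`.

What do the drawings demand? C2 is the carbonyl carbon, joined on one side to the amidine carbon and on the other to the methylene carbon C4. In the product the two carbons of partner B stand between C2 and C4. The bond C4-C2 breaks. The bonds C8-C2 and C7-C4 are new bonds. At the transition state the four reacting atoms form a ring of four atoms.

How high would the climb be? The forecaster reasoned that a single bond and a double bond would have to be traded for two single bonds across a square of four atoms. It reasoned that such a thermal exchange should be orbitally unfavourable. With no metal and no charge to relay electrons, the barrier was expected to stand above that of any cycloaddition of the same alkene. The forecaster mistakenly thought that the amidine group could spread some charge into the carbonyl group, when in fact the amino lone pair is delocalised only within the amidine, and on that premise expected the amidine to keep the barrier from going higher still.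

Which new bond would be the shorter at the saddle point? The forecaster argued that C2 should be the electrophilic end of the breaking bond, so that C8 would approach it first. It expected the C8-C2 distance to be the shorter of the two. The forecaster judged that the saturated carbon C4 would be a poor partner for bonding, so that the C7-C4 distance should stay the longer.

Where on the path would the saddle point lie? The forecaster reasoned that the reaction should release energy, yet that the barrier would push the saddle along the path. Both new bonds were expected to be partly made and the old one partly broken, and its guess was central.

Now the geometry. The optimised saddle point has C8-C2 at 1.66 Å at the transition state. The forecast of 2.02 Å for C8-C2 was 0.36 Å too long.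

The other new bond comes next, and the same structure shows C7-C4 at 2.31 Å. For this distance, the forecast of 2.30 Å for C7-C4 was 0.01 Å too short, which counts as a hit. The breaking bond is found with C4-C2 at 1.89 Å, against C4-C2 at 1.51 Å at the reactant end of the path.

How far have the bonds come? A word on definitions: the charges are IAO charges and the bond orders are of Wiberg's kind, in the IAO basis. In these terms C8-C2 has covered 71% of the way to its product bond order at the transition state, while C7-C4 has covered 23% of the way to its product bond order. For the old bond, C4-C2 has covered 43% of the way to its product bond order. The three forming and breaking bonds have made 46% of their change in bond order on average. On the place of the saddle along the path, the blind forecast that the transition state would be central holds: the saddle point is central.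

What does each partner pay to reach this shape? The convention for the energies comes in here: unless something else is named, an energy here is an electronic energy at B3LYP-D3(BJ)/def2-SVP in the gas phase, and a barrier is counted from the complex of the two partners. The electronic distortion energy of partner A at B3LYP-D3(BJ)/def2-SVP in the gas phase, 64.6 kcal/mol, is larger than that of partner B, 10.6 kcal/mol. Against these costs stands an electronic interaction energy of -9.9 kcal/mol between the two distorted partners at the transition state at B3LYP-D3(BJ)/def2-SVP in the gas phase.

How high is the climb? The calculation finds a barrier of 70.4 kcal/mol in electronic energy above the complex of the two partners at B3LYP-D3(BJ)/def2-SVP in the gas phase. As to this height, the blind forecast of 72.0 kcal/mol for the barrier in electronic energy above the complex of the two partners at B3LYP-D3(BJ)/def2-SVP in the gas phase was 1.6 kcal/mol too high, which counts as a hit.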